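The reactant end of the path holds two molecules, `C/[N+:9]([CH2-:7])=[CH:3]/[C:2](C)=O` and `FC(F)(F)[CH:4]=[CH2:6]`. In the ylide, N9 bears a positive formal charge and carries three carbon substituents: a methyl group, the methylene end C7, which bears the negative formal charge, and C3, joined to N9 by a double bond. C3 holds one hydrogen and the acetyl group, whose carbonyl carbon is C2. In the alkene, C4 and C6 are joined by a double bond; C4 bears the trifluoromethyl group, and C6 is a methylene end with two hydrogens.

As drawn, from left to right, this step is a 1,3-dipolar cycloaddition of an azomethine ylide to an alkene.

The product as drawn, `C[C:2](=O)[C@@H:3]1[CH2:6][C@@H:4](C(F)(F)F)[CH2:7][N:9]1C`, has a five-membered ring that holds one nitrogen atom and four carbon atoms. Two new bonds must form to reach it. C3-C6 forms, joining the carbon that bears the acetyl group to the methylene end of the alkene. C7-C4 forms, joining the methylene end of the ylide to the carbon that bears the trifluoromethyl group. C6-C4 drops to a single bond, and so does C3-N9. In the drawn ring, C6 stands between C3 and C4, and N9 stands between C3 and C7. Both C3 and C4 are stereocentres in the drawn product.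

The structures leave several questions open. Where on the path does the transition state lie? How high is the barrier? Do the two new bonds change together or one after the other? Does the path run in a single stage or in several?

Energies are given in electronic energy at B3LYP-D3(BJ)/def2-SVP in the gas phase, unless something else is named, and a barrier is counted from the complex of the two partners. The charges are IAO charges and the bond orders are of Wiberg's kind, in the IAO basis. The atoms to watch along the path are the two pairs that end up bonded, C3 with C6 and C7 with C4. 4% into the stretch of the path in which the bonds change, the electronic energy at B3LYP-D3(BJ)/def2-SVP in the gas phase stands at 2.1 kcal/mol above the complex of the two partners; C3-C6 is 2.76 Å long (bond order 0.09), C7-C4 is 2.77 Å long (0.08).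

The next place to look at is the transition state, whose shape on this path is endo, with the acetyl carbonyl group s-cis to the reacting C3-N9 double bond. The transition state lies at 39% of the stretch of the path in which the bonds change. Judged by how far the bond changes have come, the transition state is early. The calculation gives a barrier of 5.4 kcal/mol in electronic energy above the complex of the two partners at B3LYP-D3(BJ)/def2-SVP in the gas phase. Beside it stands a barrier of 7.4 kcal/mol in electronic energy above the complex of the two partners at ωB97M-V/def2-TZVP//B3LYP-D3(BJ)/def2-SVP in the gas phase.

The two new bonds are the next thing to compare at this geometry. C7-C4 and C3-C6 are about equally far along at the transition state. Each bond also has its own mark on the path: C7-C4 reaches half of its change at 53% of the stretch of the path in which the bonds change, and C3-C6 reaches half of its change at 58% of that stretch. As for the path as a whole, the path has a single stage.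

One more point lies beyond the transition state. The same two pairs of atoms are the ones to read there. 77% into the stretch of the path in which the bonds change, the electronic energy at B3LYP-D3(BJ)/def2-SVP in the gas phase stands at 13.2 kcal/mol below the complex of the two partners; C3-C6 is 1.97 Å long (bond order 0.72), C7-C4 is 1.81 Å long (0.81). The point at 77% of that stretch is not the path's end: its energy stands 31.0 kcal/mol above the minimum at the product end of the path. The step has a reaction energy of -44.2 kcal/mol in electronic energy between the minima at the two ends of the path at B3LYP-D3(BJ)/def2-SVP in the gas phase.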